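I look at the step as drawn: `N#CC[C@@H:8]1[CH:1]=[CH:5][CH2:2][S@@:6](=O)[O:4]1>>N#CC/[CH:8]=[CH:1]/[CH:5]=[CH2:2].O=[S:6]=[O:4]`.

The forecaster thought the ring would be fragile. It reasoned that the carbon-sulfur bond should be long and weak.

I fix the atoms myself. The ring holds six atoms: C8, C1, C5, C2, S6 and O4. C8 carries the side chain that ends in the cyano group. C2 is a methylene carbon joined to S6 and to C5. O4 links C8 to S6. S6 also bears a doubly bound oxygen outside the ring. The ring's one double bond lies between C1 and C5. Now the right side of the arrow. The ring is gone. C2-S6 breaks. C8-O4 breaks. The chain on the right has double bonds at C1-C8 and C2-C5. C5-C1 drops to a single bond. O4-S6 gains double-bond character. One molecule stands on the left and two stand on the right.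

The step drawn here, read from left to right, is a retro-hetero-Diels-Alder loss of sulfur dioxide from a sultine to a diene.

Back to the forecaster, one guess at a time. It expected the conjugated diene on the product side to help the step along. It expected the cyano group to add to the barrier. The forecaster guessed a single figure for the barrier from those two thoughts. The forecaster guessed a stretched length for C2-S6 at the transition state. It guessed a stretched length for C8-O4 as well. The forecaster judged that the step should be close to thermoneutral or slightly uphill in electronic energy. It concluded that the transition state should be central.

Now the calculation. It locates an exo saddle point with a single imaginary frequency of 371i cm-1. The reacting atoms form a ring of six atoms there.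

How long are the breaking bonds at that point? I start with the carbon-sulfur bond. The path starts with C2-S6 at 1.85 Å at the reactant end of the path. Then comes C2-S6 at 2.32 Å at the transition state. The forecast of 2.45 Å for C2-S6 came out 0.13 Å too long, which counts as a hit.

I move to the carbon-oxygen bond. The optimised reactant has C8-O4 at 1.43 Å at the reactant end of the path. The saddle point has C8-O4 at 1.95 Å at the transition state. The forecast of 1.95 Å for C8-O4 came out exactly right, which counts as a hit.

Lengths alone do not finish the job. To compare the bonds I need a scale, and the bond orders are of Wiberg's kind, in the IAO basis and the charges are IAO charges, at B3LYP-D3(BJ)/def2-SVP. At the saddle point I find C2-S6 with a bond order of 0.41 at the transition state and C8-O4 with a bond order of 0.40. The chain bonds come next, and I read C2-C5 with a bond order of 1.41, C1-C8 with a bond order of 1.37 and C5-C1 with a bond order of 1.45. I add O4-S6 with a bond order of 1.10.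

What share of the road has each breaking bond covered? C2-S6 has covered 54% of the way to its product bond order. C8-O4 has covered 57% of the way to its product bond order. The two breaking bonds have made 55% of their change in bond order on average. C8-O4 and C2-S6 are about equally far along at the transition state, with a synchronicity of 0.97 at the transition state. The blind forecast that the transition state would be central holds: the saddle point is central.

I check the motion at the saddle point too. C2-S6 makes up 31% of the stretching of the two breaking bonds in the imaginary mode, and C8-O4 makes up 69% of the stretching of the two breaking bonds in the imaginary mode. Along the path the bonds change in one stage.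

Now the charges on the atoms that stay bonded to each other. The path has O4 with a charge of -0.57 e at the reactant end of the path, and the saddle point has O4 with a charge of -0.68 e at the transition state. For sulfur I write down S6 with a charge of 1.25 e at the reactant end of the path, and then S6 with a charge of 1.25 e at the transition state.

Energy is the last question, and I need its terms. Barriers are counted from the minimum at the reactant end of the path; unless something else is named they are given in electronic energy, in the gas phase, at ωB97M-V/def2-TZVP//B3LYP-D3(BJ)/def2-SVP. The balance between the two ends of the step comes to a 7.5 kcal/mol reaction energy in electronic energy between the minima at the two ends of the path at ωB97M-V/def2-TZVP//B3LYP-D3(BJ)/def2-SVP in the gas phase.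

I check the surroundings next. Going from the gas phase to the SMD (solvation model based on density) continuum model of acetonitrile at B3LYP-D3(BJ)/def2-SVP, in electronic energy, moves the barrier, counted from the reactant at its lowest located minimum, by 0.7 kcal/mol, which counts as about the same. Going from the gas phase to the SMD (solvation model based on density) continuum model of toluene at B3LYP-D3(BJ)/def2-SVP, in electronic energy, moves the barrier, counted from the reactant at its lowest located minimum, by 0.3 kcal/mol, which counts as about the same.

How high is the climb itself? With the saddle point and the minima on both sides kept as optimised at B3LYP-D3(BJ)/def2-SVP, the barrier in electronic energy above the minimum at the reactant end of the path in the gas phase comes to 21.0 kcal/mol at B3LYP-D3(BJ)/def2-SVP, 20.2 kcal/mol at B3LYP/6-31G(d), 16.9 kcal/mol at B3LYP-D3(BJ)/def2-TZVP, 23.1 kcal/mol at PBE0-D3(BJ)/def2-TZVP and 27.1 kcal/mol at ωB97M-V/def2-TZVP. The blind forecast of 26.0 kcal/mol for the barrier in electronic energy above the minimum at the reactant end of the path at ωB97M-V/def2-TZVP//B3LYP-D3(BJ)/def2-SVP in the gas phase came out 1.1 kcal/mol too low, which counts as a hit.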